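The drawing puts a trifluoroacetyl group on one alkene carbon of a bicyclic ether, next to a bridgehead carbon: `O=C(C(F)(F)F)[C:4]1=[CH:2][C@H:6]2O[C@@H:3]1[CH:7]=[CH:8]2>>O=C(C(F)(F)F)[c:4]1[cH:2][cH:6]o[cH:3]1.[CH:8]#[CH:7]`. The step drawn here, read from left to right, is a retro-Diels-Alder loss of an alkyne from a 7-oxanorbornadiene to a furan.

In the reactant, the bridgehead carbons C3 and C6 each bear one hydrogen and are linked through the bridging oxygen. Two carbon bridges also link them: C4 and C2, joined by a double bond, and C7 and C8, joined by another. The trifluoroacetyl group stands on C4, which is bonded to C3, while C2 bears a hydrogen and is bonded to C6. C7 and C8 each bear one hydrogen, and no group other than hydrogen sits on either of them. C6-C8 and C3-C7 break, and the atoms C7 and C8 leave as acetylene. C7-C8, a double bond in the reactant, is the triple bond of acetylene. No new pair of atoms is bonded on the product side. The other product is the furan, in which C3 and C6 flank the oxygen and the trifluoroacetyl group remains on C4. As drawn, C2-C4 drops to a single bond, while C6-C2 and C4-C3 each rise to a double bond.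

Reaction energies are differences between the separate, relaxed molecules of the two sides; only the level of the energy changes: the geometries are those of B3LYP-D3(BJ)/def2-SVP; all energies are electronic energies in the gas phase. At B3LYP-D3(BJ)/def2-SVP this step's reaction energy is 14.4 kcal/mol; at B3LYP-D3(BJ)/def2-TZVP it is 10.1 kcal/mol; the shift is -4.3 kcal/mol. Within the class, over 242 counted steps, the same change of level shifts the reaction energy by -4.5 kcal/mol in the median, by -6.1 kcal/mol to -3.8 kcal/mol in eight of ten; this step, one of those counted, lies inside that span. As to a further step of the class, the estimate of the reaction energy at B3LYP-D3(BJ)/def2-TZVP is the value at B3LYP-D3(BJ)/def2-SVP less 4.5 kcal/mol, usually to within 1.6 kcal/mol, as far as that span reaches from the median; the margin is on the shift between the two levels alone, not on how accurate either level is. This step by the rule: 14.4 kcal/mol less 4.5 kcal/mol comes to 9.9 kcal/mol; at B3LYP-D3(BJ)/def2-TZVP the calculation gives 10.1 kcal/mol, 0.2 kcal/mol away, inside the margin.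

How often such an estimate holds was counted on some computed cases of the class; for further cases it may hold less often.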